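What can be read off the drawing before any energy is asked for? The reactant `OC/[CH:8]=[CH:9]\[CH2:1][O:5][CH:2]=[CH2:6]` carries a vinyl group, C2 and C6, on the ether oxygen O5, and O5 is joined through the methylene carbon C1 to the double bond of C9 and C8. C8 bears a hydroxymethyl group, and the double bond is drawn cis. In the product `OC[C@H:8]([CH2:6][CH:2]=[O:5])[CH:9]=[CH2:1]` C8 is a stereocentre that holds the hydroxymethyl group, a vinyl group and a chain ending in an aldehyde. C6-C8 forms and O5-C1 breaks. C2-O5 rises to a double bond, as does C1-C9. C6-C2 drops to a single bond, and so does C9-C8. The reacting atoms form a ring of six atoms at the transition state, in the chair shape.

How high should the climb be? The forecaster reasoned that the carbon-oxygen bond would be largely given up while the new carbon-carbon bond paid back only a part. It expected the cis hydroxymethyl group on C8 to take a pseudoaxial place in the chair and to add a penalty. The forecaster thought that a contact of the hydroxyl group with O5 could stabilise the reactant's lowest minimum, which should push the barrier up again. The forecaster argued that the strong carbonyl bond would make the step release energy. It expected a like contact in the product to leave that release close to the usual value.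

Before a number can mean anything, its convention has to be known: the level is ωB97M-V/def2-TZVP//B3LYP-D3(BJ)/def2-SVP in the gas phase and the energies are given in electronic energy, unless something else is named; a barrier is counted from the reactant at its lowest located minimum. The saddle point then stands at a barrier in electronic energy above the reactant at its lowest located minimum at ωB97M-V/def2-TZVP//B3LYP-D3(BJ)/def2-SVP in the gas phase that comes to 33.8 kcal/mol. On the height of the climb, the blind forecast of 31.0 kcal/mol for the barrier in electronic energy above the reactant at its lowest located minimum at ωB97M-V/def2-TZVP//B3LYP-D3(BJ)/def2-SVP in the gas phase was 2.8 kcal/mol too low. What of the other side of the hill? The blind forecast of -18.0 kcal/mol for the reaction energy in electronic energy between the separate, relaxed molecules of the two sides at ωB97M-V/def2-TZVP//B3LYP-D3(BJ)/def2-SVP in the gas phase was 0.1 kcal/mol too high, which counts as a hit.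

Is this the only number that may be called the barrier? Take the kind of energy to begin with. As for the vibrational ground level, going from electronic energy to electronic energy with zero-point energy at B3LYP-D3(BJ)/def2-SVP in the gas phase lowers the barrier, counted from the reactant at its lowest located minimum, by 1.9 kcal/mol. With thermal terms included, going from electronic energy to enthalpy at B3LYP-D3(BJ)/def2-SVP in the gas phase lowers the barrier, counted from the reactant at its lowest located minimum, by 2.2 kcal/mol. The free energy of activation is the difference in free energy between the transition state and the reactant, the quantity that enters a rate constant. The harmonic treatment yields a barrier in free energy (harmonic, 1 atm) above the reactant at its lowest located minimum at ωB97M-V/def2-TZVP//B3LYP-D3(BJ)/def2-SVP in the gas phase that comes to 33.0 kcal/mol. What must be known next is how the softest vibrations are handled, and the calculation returns a barrier in free energy (low modes after Grimme, 1 atm) above the reactant at its lowest located minimum at ωB97M-V/def2-TZVP//B3LYP-D3(BJ)/def2-SVP in the gas phase that comes to 32.5 kcal/mol. For the other standard state one finds a barrier in free energy (low modes after Grimme, 1 M) above the reactant at its lowest located minimum at ωB97M-V/def2-TZVP//B3LYP-D3(BJ)/def2-SVP in the gas phase that comes to 32.5 kcal/mol.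

From where is the count taken? Following the path back from the saddle point leads to a minimum of its own, and from it the molecule faces a barrier in electronic energy above the minimum at the reactant end of the path at ωB97M-V/def2-TZVP//B3LYP-D3(BJ)/def2-SVP in the gas phase that comes to 32.1 kcal/mol.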